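I start with what the forecaster could see, and what not. It had the two drawn molecules, the list of bonds that change, and the question. It had no energy, no distance, no bond order from the calculation. I want the same view before I go on.

The whole step, drawn with labels, is `CC[C:7]#[N+:5][CH2-:3].C[C:4]1=[CH:6]C1>>CC[C:7]1=[N:5][CH2:3][C@H:6]2C[C@@:4]12C`. For the names, partner A is `[CH2-:3][N+:5]#[C:7]CC`, which bears C3, N5 and C7, and partner B is `C[C:4]1=[CH:6]C1`, which bears C4 and C6. In the drawing C3 is a methylene end with a formal negative charge. N5 bears a formal positive charge and is triply bonded to C7. C7 carries an ethyl group. In the other molecule C4 and C6 share the double bond of a three-membered ring. C4 carries a methyl group, C6 a hydrogen. Two bonds form: C7-C4 forms, and C3-C6 forms. No bond on the list breaks. The product has a five-membered ring fused to the three-membered one.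

Now the forecaster's reasoning. It pictured the two new bonds closing in a single cyclization. The forecaster reasoned that the ring double bond would be an exceptionally willing partner. It thought that the ring would find relief as its two carbons rehybridize. The forecaster judged the three-atom partner to be among the most reactive of its kind. The barrier from the complex should then be small, in the forecaster's view. On the two lengths it expected a clear inequality. The forecaster argued that C3 should be the nucleophilic end (probably a mistake, as in such a nitrile ylide that end is usually the nitrile carbon, C7) and should go for the unsubstituted C6. It expected that contact to be the shorter one. The forecaster thought that the methyl-bearing C4 would be harder to reach and, on the same premise about the ylide, that C7 would carry the weaker orbital coefficient, though in the HOMO it probably carries the larger one. The contact between C7 and C4 should then be the longer one, it reasoned. The forecaster assumed a large release of energy and a small climb. From that it expected a saddle point that comes early, with long contacts.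

That is the forecast. Now I take the calculation, one item at a time.

Geometry comes before energy. I look at the contact to the methyl-bearing carbon. The optimised saddle point has a C7-C4 distance of 2.49 Å at the transition state. On this contact, the forecast of 2.55 Å for C7-C4 was 0.06 Å too long, which counts as a hit. I commit to that and move to the methylene end. There the same structure shows a C3-C6 distance of 2.61 Å. The forecast of 2.25 Å for C3-C6 was 0.36 Å too short. Set side by side, C7-C4 at the transition state, 2.49 Å, is shorter than C3-C6, 2.61 Å. The forecast that C3-C6 would be the shorter contact does not hold.

Next question: how far have the bonds come? I need a definition here: by bond order is meant the Wiberg bond order in the IAO basis, by charge the IAO charge, at B3LYP-D3(BJ)/def2-SVP. With that fixed, C7-C4 stands at 18% of its change in bond order at the transition state, and C3-C6 stands at 17% of its change in bond order. I also note a synchronicity of 0.98 at the transition state. The old double bond of the small ring keeps a C4-C6 bond order of 1.69 at the transition state. As for the position of the saddle point, the blind forecast that the transition state would be early holds: the transition state is early.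

Charge flow is my next check. Between the two molecules, partner A has given up 0.11 e of charge at the transition state.

Now the energies. The convention is settled once: what follows is electronic energy at ωB97M-V/def2-TZVP on geometries from B3LYP-D3(BJ)/def2-SVP in the gas phase wherever nothing else is named, with each barrier counted from the complex of the two partners. I begin with the far end of the path. The step comes with a reaction energy of -98.6 kcal/mol in electronic energy between the minima at the two ends of the path at ωB97M-V/def2-TZVP//B3LYP-D3(BJ)/def2-SVP in the gas phase. Then I take the climb apart. In that dissection, the 6.5 kcal/mol of electronic energy to distort partner A, the 4.4 kcal/mol of electronic energy to distort partner B and the electronic interaction energy of -9.9 kcal/mol between them add up to the barrier of 1.0 kcal/mol in electronic energy above the separated molecules at B3LYP-D3(BJ)/def2-SVP in the gas phase.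

What remains is the height that was asked for. From the complex, the calculation finds a barrier of 7.5 kcal/mol in electronic energy above the complex of the two partners at ωB97M-V/def2-TZVP//B3LYP-D3(BJ)/def2-SVP in the gas phase. Regarding that height, the blind forecast of 7.0 kcal/mol for the barrier in electronic energy above the complex of the two partners at ωB97M-V/def2-TZVP//B3LYP-D3(BJ)/def2-SVP in the gas phase was 0.5 kcal/mol too low, which counts as a hit.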